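Notes to self, on the bonds to make and break, with these two molecules at the start: `C[N+:6](=[CH2:9])[N-:4]C(=O)C(F)(F)F` and `C[C:1](C)=[CH2:7]`. C9-N6 drops to a single bond. C1-C7 drops to a single bond. C9 and N4 each need a new bond, and the open matter is which of the two carbons C1 and C7 each one takes.

Read the structures before anything else. N6 carries a methyl group and the formal plus charge, and N4 carries the trifluoroacetyl group and the formal minus charge. On the other molecule, C1 carries two methyl groups and C7 is a methylene end.

That gives a fork with two branches. On the substituted carbon at carbon path, drawn as `C[N+:6](=[CH2:9])[N-:4]C(=O)C(F)(F)F.C[C:1](C)=[CH2:7]>>C[N:6]1[CH2:9][C:1](C)(C)[CH2:7][N:4]1C(=O)C(F)(F)F`, C9-C1 forms and N4-C7 forms. On the substituted carbon at nitrogen path, drawn as `C[N+:6](=[CH2:9])[N-:4]C(=O)C(F)(F)F.C[C:1](C)=[CH2:7]>>C[N:6]1[CH2:9][CH2:7][C:1](C)(C)[N:4]1C(=O)C(F)(F)F`, C9-C7 forms and N4-C1 forms. Each path makes one carbon-carbon bond and one carbon-nitrogen bond, and each product is a five-membered ring with the two nitrogens side by side. The products part ways in one place. In `CN1CC(C)(C)CN1C(=O)C(F)(F)F` the carbon with the two methyl groups stands between two methylene groups, while in `CN1CCC(C)(C)N1C(=O)C(F)(F)F` it is bonded directly to the nitrogen with the trifluoroacetyl group.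

Questions to work through: how far has each new bond come at each transition state, how high is each barrier, and what differs between the two transition states?

Definitions for later reading: by bond order is meant the Wiberg bond order in the IAO basis, by charge the IAO charge, at B3LYP-D3(BJ)/def2-SVP. On position along the reaction coordinate, the transition state is early in both paths.

Now the substituted carbon at carbon path. C9-C1 has made 37% of its change in bond order at the transition state of the substituted carbon at carbon path, and N4-C7 has made 29% of its change in bond order.

Same question for the substituted carbon at nitrogen path, where the new bonds pair up the other way round. C9-C7 has made 49% of its change in bond order at the transition state of the substituted carbon at nitrogen path, and N4-C1 has made 14% of its change in bond order. Reading across the two bonds of this path, at the transition state of the substituted carbon at nitrogen path, C9-C7 is further along than N4-C1.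

Next, the heights. Energies are given in electronic energy at ωB97M-V/def2-TZVP//B3LYP-D3(BJ)/def2-SVP in the gas phase and a barrier is counted from the separated molecules, unless something else is named. In the calculation, from the substituted carbon at carbon path to the substituted carbon at nitrogen path the barrier in electronic energy above the separated molecules at ωB97M-V/def2-TZVP//B3LYP-D3(BJ)/def2-SVP in the gas phase goes down by 5.4 kcal/mol, from 15.1 kcal/mol to 9.7 kcal/mol. The substituted carbon at nitrogen path is favoured over the substituted carbon at carbon path, of the paths computed. For comparison, the barrier in electronic energy above the separated molecules at B3LYP-D3(BJ)/def2-SVP in the gas phase on the substituted carbon at nitrogen path, 2.4 kcal/mol, is lower than that on the substituted carbon at carbon path, 8.4 kcal/mol. Then the products: the reaction energy in electronic energy between the separate, relaxed molecules of the two sides at ωB97M-V/def2-TZVP//B3LYP-D3(BJ)/def2-SVP in the gas phase on the substituted carbon at carbon path, -42.9 kcal/mol, is higher than that on the substituted carbon at nitrogen path, -45.9 kcal/mol.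

What differs between the two transition states? Take C9, which bonds to carbon on both paths: the charge on C9 at the transition state of the substituted carbon at carbon path, -0.14 e, and that at the transition state of the substituted carbon at nitrogen path, -0.14 e, are about the same. Then the two carbons of the second molecule, one path at a time. The calculation has C1 with a charge of -0.01 e at the transition state of the substituted carbon at carbon path, alongside C7 with a charge of -0.22 e. The same two atoms on the other path appear as C1 with a charge of 0.10 e at the transition state of the substituted carbon at nitrogen path, alongside C7 with a charge of -0.30 e. Now N4, which takes a bond to carbon on both paths: the charge on N4 at the transition state of the substituted carbon at nitrogen path, -0.35 e, is more negative than that at the transition state of the substituted carbon at carbon path, -0.30 e.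

Does the charge on N4 at the transition state go along with the barrier here?

In this pair the lower barrier in electronic energy above the separated molecules at ωB97M-V/def2-TZVP//B3LYP-D3(BJ)/def2-SVP in the gas phase goes with the more negative charge on N4 at the transition state.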